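Which bonds change in the step `C[C:5]1=[CH:4][CH2:7][S:2](=O)(=O)[C@H:1]1C>>C/[C:5]([CH:4]=[CH2:7])=[CH:1]/C.O=[S:2]=O`, and what stands on each of its two sides?

The bonds to break are C7-S2 and C1-S2; the bonds to make are the double bonds C7-C4 and C5-C1. The step drawn here, read from left to right, is a cheletropic loss of sulfur dioxide from a 3-sulfolene to a diene.

The reactant `C[C:5]1=[CH:4][CH2:7][S:2](=O)(=O)[C@H:1]1C` is a five-membered ring of C1, S2, C7, C4 and C5, with a double bond between C4 and C5. S2 carries two doubly bonded oxygens. C7 is a methylene carbon, C5 carries a methyl group, and C1 is a stereocentre with a hydrogen and a methyl group. Two molecules stand on the product side. One is sulfur dioxide, `O=[S:2]=O`, with S2 bonded to its two oxygens alone. The other is the open-chain diene `[CH2:7]=[CH:4]/[C:5](C)=[CH:1]\C`, in which C7-C4 rises to a double bond, C4-C5 drops to a single bond and C5-C1 rises to a double bond. That C5-C1 double bond is drawn with the methyl group of C1 on the same side as C4.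

One set of geometries, optimised at B3LYP-D3(BJ)/def2-SVP, serves both levels; by reaction energy is meant the difference between the separate, relaxed molecules of the two sides; electronic energies in the gas phase are used throughout. At B3LYP/def2-SVP this step's reaction energy is 2.8 kcal/mol; at B3LYP-D3(BJ)/def2-SVP it is 10.6 kcal/mol: a shift of +7.8 kcal/mol. For this class (493 counted steps), the median shift is +7.6 kcal/mol, with eight of ten between +6.3 kcal/mol and +10.1 kcal/mol; among those counted, this step lies inside that span. Given a further step of the class, add 7.6 kcal/mol to its reaction energy at B3LYP/def2-SVP to estimate the one at B3LYP-D3(BJ)/def2-SVP, give or take 2.5 kcal/mol, that span's farthest reach from its median; the margin tells how well the one level can stand in for the other in this class, not how accurate either is. This step by the rule: 2.8 kcal/mol plus 7.6 kcal/mol comes to 10.4 kcal/mol; the value computed at B3LYP-D3(BJ)/def2-SVP is 10.6 kcal/mol; the difference, 0.2 kcal/mol, is inside the margin. This step's reaction energy is better taken from ωB97M-V/def2-TZVP, which on the same geometries gives +19.7 kcal/mol.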